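As drawn, the step reads `CCC[C:7]#[N+:6][S-:9].c1cncc([C:8]#[CH:1])c1>>CCC[c:7]1[n:6][s:9][c:8](-c2cccnc2)[cH:1]1`. On the left stands a nitrile sulfide, `CCC[C:7]#[N+:6][S-:9]`, with an unbranched propyl group on C7. C7 is triply bonded to N6, which carries the formal positive charge and is bonded to S9, which carries the formal negative charge and has no other neighbour. Beside it stands the alkyne `[CH:1]#[C:8]c1cccnc1`, with its triple bond between C8 and C1. The alkyne is terminal: C1 bears one hydrogen, and C8 bears a pyridine ring. The attachment is through a ring carbon separated from the ring nitrogen by one further ring carbon. As drawn, from left to right, this step is a 1,3-dipolar cycloaddition of a nitrile sulfide to an alkyne.

Two bonds form, and each joins an end atom of the nitrile sulfide to a carbon of the alkyne. C7-C1 forms between the carbon that bears the propyl group and the alkyne carbon that bears the hydrogen. S9-C8 forms between the sulfur and the alkyne carbon that bears the pyridine ring. Nothing breaks as drawn. C7-N6 and C1-C8, both triple in the reactants, remain as bonds of the new ring, and the nitrogen-sulfur bond remains as well.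

The product, `CCC[c:7]1[cH:1][c:8](-c2cccnc2)[s:9][n:6]1`, holds a five-membered ring with one nitrogen and one sulfur, and it is linked to the unchanged six-membered pyridine ring. Going round the new ring, the atoms run C7, N6, S9, C8, C1 and back to C7. The propyl group therefore stands on C7, beside N6, and the pyridine ring stands on C8, beside S9. C1 lies between these two substituted carbons and keeps its hydrogen. The formal charges of the nitrile sulfide are absent from the product as drawn. These drawings fix the two ends of the step and the atoms that take part; they carry no information on the path between those ends.

Energies are electronic, at B3LYP-D3(BJ)/def2-SVP in the gas phase, counted from the complex of the two partners; how far a bond has come means the share made of its change in Wiberg bond order between the path's two ends. 15.9 kcal/mol is the barrier, -70.1 kcal/mol the reaction energy. The saddle point in numbers: C7-C1 2.23 Å (bond order 0.25) and S9-C8 2.92 Å (bond order 0.16). There the two forming bonds have come 17% of their way on the mean; in its class, 205 steps computed alike, the median is 18% and eight of ten lie between 16% and 20%: this step lies at the lower edge of that span, within a point of its end. Of these steps the half with a reaction energy of -75.4 kcal/mol or under has its saddle points at a median of 17%, the other half at 19%: in this class the bonds have come less far at the saddle points of the more downhill steps; this step is of the less downhill half. From class to class: of the 87 classes computed alike, the third whose median reaction energies are the most downhill (-107.9 kcal/mol to -31.5 kcal/mol) has its classes' saddle points at a median of 27%, the middle third 39%, the third at the uphill end (-9.5 kcal/mol to +39.7 kcal/mol) 51%; this step's class, at -75.4 kcal/mol, is of the first third; for related steps textbooks know this direction, the more downhill the earlier the saddle point, as the Hammond postulate. In this step's class the bonds have come within 2 points of the class's median in eight of ten or more of the steps: so much to allow for on a next step of the class; less far the more downhill that next step is.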